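I start with what sits where. The five-membered ring `N#C[c:6]1[cH:3][cH:5]o[cH:8]1` has an oxygen between C5 and C8, and a cyano group on C6, next to C8. The alkene `CO/[CH:1]=[CH:2]/C#N` has a methoxy group on C1 and a cyano group on C2. I pair the ends. C5-C2 forms. C8-C1 forms. C5-C3 drops to a single bond, C6-C8 drops to a single bond, C2-C1 drops to a single bond, and C3-C6 rises to a double bond. The reacting atoms make a ring of six at the saddle point, endo. The product is `CO[C@H]1[C@H](C#N)[C@@H]2C=C(C#N)[C@H]1O2`, with the oxygen as a bridge.

How high is the climb? The forecaster reasoned that the ring would be a reluctant four-carbon partner, since it should give up its cyclic conjugation and since its cyano group was thought to pull density away. It reasoned that the methoxy and cyano groups should polarise C2-C1 and ease the climb, but that the methoxy group would partly undo the help of the cyano group. For the reaction energy, the forecaster argued that two new single bonds would be bought with the ring's conjugation and one double bond, so the release of energy should stay limited.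

Now I need a convention: barriers are counted from the separated molecules; unless something else is named they are given in electronic energy, in the gas phase, at ωB97M-V/def2-TZVP//B3LYP-D3(BJ)/def2-SVP. I take the climb as a 29.5 kcal/mol barrier in electronic energy above the separated molecules at ωB97M-V/def2-TZVP//B3LYP-D3(BJ)/def2-SVP in the gas phase. On the height of that climb, the blind forecast of 24.0 kcal/mol for the barrier in electronic energy above the separated molecules at ωB97M-V/def2-TZVP//B3LYP-D3(BJ)/def2-SVP in the gas phase lies 5.5 kcal/mol under the calculated value. The energy across the step comes out as a reaction energy of -6.8 kcal/mol in electronic energy between the separate, relaxed molecules of the two sides at ωB97M-V/def2-TZVP//B3LYP-D3(BJ)/def2-SVP in the gas phase. The blind forecast of -11.0 kcal/mol for the reaction energy in electronic energy between the separate, relaxed molecules of the two sides at ωB97M-V/def2-TZVP//B3LYP-D3(BJ)/def2-SVP in the gas phase lies 4.2 kcal/mol under the calculated value.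

Next, the starting point. If I count from the two partners already associated, I get a 34.2 kcal/mol barrier in electronic energy above the complex of the two partners at ωB97M-V/def2-TZVP//B3LYP-D3(BJ)/def2-SVP in the gas phase. At the geometry's own level, counted from the complex of the two partners the barrier in electronic energy at B3LYP-D3(BJ)/def2-SVP in the gas phase is 6.4 kcal/mol higher than counted from the separated molecules. One caution: in a basis of this size each partner borrows the other's basis functions once the two are close, which lowers the complex and the transition state by a few kcal/mol against the separated molecules (basis-set superposition).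

Then I keep the geometries and change the level: the barrier in electronic energy above the separated molecules in the gas phase, always with the saddle point and the minima on both sides as optimised at B3LYP-D3(BJ)/def2-SVP, comes to 25.6 kcal/mol at B3LYP-D3(BJ)/def2-SVP, 24.5 kcal/mol at B3LYP-D3(BJ)/6-31G(d), 29.5 kcal/mol at B3LYP-D3(BJ)/def2-TZVP, 27.2 kcal/mol at M06-2X/6-311+G(d,p) and 29.5 kcal/mol at ωB97M-V/def2-TZVP. I go through the shifts one by one. To begin, going from B3LYP-D3(BJ)/def2-SVP to B3LYP-D3(BJ)/6-31G(d)//B3LYP-D3(BJ)/def2-SVP, in electronic energy in the gas phase, lowers the barrier, counted from the separated molecules, by 1.1 kcal/mol. Next, going from B3LYP-D3(BJ)/def2-SVP to B3LYP-D3(BJ)/def2-TZVP//B3LYP-D3(BJ)/def2-SVP, in electronic energy in the gas phase, raises the barrier, counted from the separated molecules, by 4.0 kcal/mol. Finally, going from B3LYP-D3(BJ)/def2-SVP to M06-2X/6-311+G(d,p)//B3LYP-D3(BJ)/def2-SVP, in electronic energy in the gas phase, raises the barrier, counted from the separated molecules, by 1.7 kcal/mol.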